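`COC(=O)[C:9]1=[C:7](c2ccc(F)cc2)[N:10](C)[C:1](=[O:6])[C:3]1=[O:4]`

Reading the drawing of the reactant: one five-membered ring holding a nitrogen and four carbons. N10 carries a methyl group. C7, next to it, carries the fluorophenyl ring and is double-bonded to C9, which carries the ester group. C1 and C3 are adjacent carbonyl carbons, with O6 on C1 and O4 on C3; C1 is bonded to N10, and C3 is bonded to C9.

The step as drawn: `COC(=O)[C:9]1=[C:7](c2ccc(F)cc2)[N:10](C)[C:1](=[O:6])[C:3]1=[O:4]>>COC(=O)[C:9](/[C:7](c1ccc(F)cc1)=[N:10]/C)=[C:3]=[O:4].[C-:1]#[O+:6]`.

As drawn, from left to right, this step is a loss of carbon monoxide from a pyrrole-2,3-dione to an imidoylketene.

Two bonds break, N10-C1 and C1-C3, so C1 leaves with O6, and C1-O6 rises to a triple bond. C3 stays on C9, keeps O4 and becomes the ketene carbon, and C3-C9 rises to a double bond. N10-C7 also rises to a double bond, while C9-C7 drops to a single bond. The ring is gone, and the methyl group stays on N10.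

The forecaster reasoned that C1-C3 joins two carbonyl carbons and should be the weaker link, so it expected that bond to stretch first. It expected N10-C1 to change second, since donation from the lone pair on N10 into the carbonyl at C1 should hold that bond until the C3 side had largely gone. It pictured one continuous stage with no pause at a ring-opened intermediate. The forecaster pictured the single transition state as central between the two ends. It reasoned that losing the ring conjugation and the donation at N10 would cost real energy, and that the carbon monoxide bond and the conjugated ketene would repay part of that. The forecaster concluded that this balance would fix the height of the barrier.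

Ground rules for the numbers: energies are given in electronic energy at B3LYP-D3(BJ)/def2-SVP in the gas phase, unless something else is named, and a barrier is counted from the minimum at the reactant end of the path. The bond orders are of Wiberg's kind, in the IAO basis.

The two bonds to watch are N10-C1 and C1-C3: at 1% of the stretch of the path in which the bonds change the electronic energy at B3LYP-D3(BJ)/def2-SVP in the gas phase is 10.9 kcal/mol above the minimum at the reactant end of the path, with N10-C1 at 1.43 Å (bond order 1.05), C1-C3 at 1.68 Å (0.80).

Do N10-C1 and C1-C3 change together or one after the other? N10-C1 reaches half of its change at 36% of the stretch of the path in which the bonds change, and C1-C3 reaches half of its change at 40% of that stretch. The blind forecast that C1-C3 would change before N10-C1 along the path stays open: the calculation does not settle it. As for the shape of the path, the forecast that the path would run in one stage holds: along the path the bonds change in one stage.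

Now N10-C1 and C1-C3 once more: at 50% of the stretch of the path in which the bonds change the electronic energy at B3LYP-D3(BJ)/def2-SVP in the gas phase is 45.8 kcal/mol above the minimum at the reactant end of the path, with N10-C1 at 2.04 Å (bond order 0.35), C1-C3 at 2.20 Å (0.30). At 50% of that stretch the path is not yet at its end: the energy there lies 9.4 kcal/mol above the minimum at the product end of the path. The calculation gives a 36.4 kcal/mol reaction energy in electronic energy between the minima at the two ends of the path at B3LYP-D3(BJ)/def2-SVP in the gas phase.

Where does the transition state lie? The transition state lies at 55% of the stretch of the path in which the bonds change. The blind forecast that the transition state would be central does not hold: judged by how far the bond changes have come, the transition state is late.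

And how high is it? The climb comes to a barrier of 46.0 kcal/mol in electronic energy above the minimum at the reactant end of the path at B3LYP-D3(BJ)/def2-SVP in the gas phase, next to a barrier of 42.8 kcal/mol in electronic energy above the minimum at the reactant end of the path at ωB97M-V/def2-TZVP//B3LYP-D3(BJ)/def2-SVP in the gas phase. On the height of the climb, the blind forecast of 37.0 kcal/mol for the barrier in electronic energy above the minimum at the reactant end of the path at B3LYP-D3(BJ)/def2-SVP in the gas phase was 9.0 kcal/mol too low. B3LYP-D3(BJ)/def2-SVP puts this step's reaction energy too high: on the same geometries ωB97M-V/def2-TZVP gives +26.6 kcal/mol.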